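Start with what sits on the reacting atoms in `COc1ccccc1[C:1]#[C:4][CH2:9][O:2][C:3](OC)=[CH2:5]`. C1 is an alkyne carbon carrying the 2-methoxyphenyl group, and C4 is the other end of the triple bond. C9 is a methylene group joined to C4 and O2, and C3 carries O2, a methoxy group and the methylene end C5. The other member, `CO[C:3](=[CH2:5])[O:2][CH2:9][C:4]#[C:1]CC#N`, has a cyanomethyl group on C1 and is otherwise identical. The step as drawn is `COc1ccccc1[C:1]#[C:4][CH2:9][O:2][C:3](OC)=[CH2:5]>>COc1ccccc1[C:1]([CH2:5][C:3](OC)=[O:2])=[C:4]=[CH2:9]`. C5-C1 forms, O2-C9 breaks, and the reacting atoms form a ring of six atoms at the transition state. C3-O2 rises to a double bond, C5-C3 drops to a single bond, and an allene appears across C1, C4 and C9. The one change sits directly on C1, an atom that gains a bond.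

The forecaster reasoned that C1 would have to take on partial negative charge and bend out of linearity as C5 attacks. It reasoned that the ring would stay conjugated with the developing double bond to C4 and would spread out that charge. That help was expected to outweigh the conjugation lost from the starting alkyne. The forecaster thought that the cyanomethyl group would offer no conjugation, with its saturated carbon blocking the cyano group from C1. The forecaster concluded that the aryl member should have the lower barrier, and it guessed a size for the gap.

What follows is electronic energy at ωB97M-V/def2-TZVP on geometries from B3LYP-D3(BJ)/def2-SVP in the gas phase, with each barrier counted from the reactant at its lowest located minimum, wherever nothing else is named. The blind forecast that the 2-methoxyphenyl member would have the lower barrier does not hold: the barrier in electronic energy above the reactant at its lowest located minimum at ωB97M-V/def2-TZVP//B3LYP-D3(BJ)/def2-SVP in the gas phase for the 2-methoxyphenyl member, 26.7 kcal/mol, is higher than that for the cyanomethyl member, 24.2 kcal/mol. On the size of the difference, the blind forecast of 2.0 kcal/mol for the gap by which the 2-methoxyphenyl member would lie below the other, both barriers taken in electronic energy above the reactant at its lowest located minimum at ωB97M-V/def2-TZVP//B3LYP-D3(BJ)/def2-SVP in the gas phase, came out 4.5 kcal/mol too large. As a single figure, the barrier in electronic energy above the reactant at its lowest located minimum at ωB97M-V/def2-TZVP//B3LYP-D3(BJ)/def2-SVP in the gas phase of the 2-methoxyphenyl member lies 2.5 kcal/mol above that of the cyanomethyl member.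

Now the two transition states. The bond orders are of Wiberg's kind, in the IAO basis, at B3LYP-D3(BJ)/def2-SVP. The varied group sits on C1, the atom that takes the new bond. The bond to ask about next is C5-C1. In length, C5-C1 at the transition state of the 2-methoxyphenyl member, 2.40 Å, is longer than that bond at the transition state of the cyanomethyl member, 2.23 Å. In bond order, the share of its change in bond order that C5-C1 has made at the transition state of the 2-methoxyphenyl member, 24%, is smaller than that at the transition state of the cyanomethyl member, 31%.

Then comes the breaking bond, O2-C9. O2-C9 at the transition state of the 2-methoxyphenyl member, 1.83 Å, is longer than that bond at the transition state of the cyanomethyl member, 1.65 Å. For its bond order, the share of its change in bond order that O2-C9 has made at the transition state of the 2-methoxyphenyl member, 46%, is larger than that at the transition state of the cyanomethyl member, 30%. Each member can also be read on its own: at the transition state of the 2-methoxyphenyl member, C5-C1 is less advanced than O2-C9, while C5-C1 and O2-C9 are about equally far along at the transition state of the cyanomethyl member. The transition state is early in both members.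

The step ends at the allenes `C=C=C(CC(=O)OC)c1ccccc1OC` and `C=C=C(CC#N)CC(=O)OC`. For these end points, the reaction energy in electronic energy between the reactant and the product, each at its lowest located minimum at ωB97M-V/def2-TZVP//B3LYP-D3(BJ)/def2-SVP in the gas phase for the cyanomethyl member, -44.1 kcal/mol, is lower than that for the 2-methoxyphenyl member, -38.0 kcal/mol. The two barriers can also be read with the method used for the geometries: the barrier in electronic energy above the reactant at its lowest located minimum at B3LYP-D3(BJ)/def2-SVP in the gas phase for the 2-methoxyphenyl member, 21.4 kcal/mol, is higher than that for the cyanomethyl member, 19.5 kcal/mol.

Does the O2-C9 distance at the transition state go along with the barrier in this pair?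

In this pair the lower barrier in electronic energy above the reactant at its lowest located minimum at ωB97M-V/def2-TZVP//B3LYP-D3(BJ)/def2-SVP in the gas phase goes with the shorter O2-C9 distance at the transition state.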